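In `N#CC[C:5](=[O:6])[SiH3:8]>>N#CC[C:5][O:6][SiH3:8]`, the bond Si8-O6 has to form, the bond Si8-C5 has to break, and C5-O6 drops to a single bond. As drawn, from left to right, this step is a 1,2-shift of silicon from carbon to oxygen in an acylsilane.

The reactant is an open chain. Its carbonyl carbon C5 carries three substituents: the oxygen O6 by a double bond, the silicon Si8 by a single bond, and a methylene carbon by a single bond. That methylene carbon bears two hydrogens and stands between C5 and the cyano group, whose carbon is joined to it and whose nitrogen is the terminal atom on that side. Neither the methylene group nor the cyano group carries a label, and neither has a bond among those that change as drawn. Si8 bears three hydrogens, and these stay on it from left to right. In the reactant, O6 is bonded to C5 alone, and O6 and Si8 are both attached to C5, which places them one atom apart. Both sides hold the same atoms, one molecule on the left and one on the right, and neither side bears a formal charge.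

What is new in the product, `N#CC[C:5][O:6][SiH3:8]`, is the bond Si8-O6. O6 now bears C5 and Si8 by single bonds. C5 now bears O6 and the methylene carbon, a two-coordinate carbon with two substituents, a carbene as drawn. Si8 now bears O6 and its three hydrogens.

Gas phase, electronic energies, barriers from the reactant at its lowest located minimum; the geometries come from B3LYP-D3(BJ)/def2-SVP. At M06-2X/def2-TZVP this step's barrier is 32.5 kcal/mol, at ωB97M-V/def2-TZVP 32.2 kcal/mol: a move by -0.3 kcal/mol. The class's own record, 77 steps computed alike: a median move of -0.2 kcal/mol, eight of ten from -0.4 kcal/mol to 0.0 kcal/mol: this step lies inside that span. Between M06-2X/def2-TZVP and ωB97M-V/def2-TZVP the class's median move is small, -0.2 kcal/mol: on a next step of this class computed alike it is the allowance that counts: 0.2 kcal/mol around the barrier at M06-2X/def2-TZVP with the median added, as in eight of ten or more of these steps. For this step the sum is 32.3 kcal/mol and the barrier at ωB97M-V/def2-TZVP 32.2 kcal/mol: 0.1 kcal/mol apart, within the allowance; taken as it is, the barrier at M06-2X/def2-TZVP misses that at ωB97M-V/def2-TZVP by 0.3 kcal/mol; this step is one of the 77 steps counted.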